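`O=[C:4]1[CH2:5][C@:3](c2ccncc2)(C(F)(F)F)[O:2]1`

Notes to self on this lactone step, starting from the drawing. The reactant is a four-membered lactone ring. C3 is the crowded corner of it in one plain sense: it holds the trifluoromethyl group and a pyridyl ring, joined through the ring carbon opposite the pyridine nitrogen, and its other two bonds go to O2 and C5. C5 is a methylene carbon that links C3 to C4. C4 is the carbonyl carbon of the lactone, with its exocyclic oxygen, and it is also bonded to O2. C3 is drawn as a stereocentre, and that mark is gone on the right side of the arrow.

The step as drawn: `O=[C:4]1[CH2:5][C@:3](c2ccncc2)(C(F)(F)F)[O:2]1>>O=[C:4]=[CH2:5].FC(F)(F)[C:3](c1ccncc1)=[O:2]`.

The step drawn here, read from left to right, is a [2+2] cycloreversion of a beta-lactone to a ketene and a carbonyl compound.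

Now the bookkeeping. Two bonds break, C5-C3 and O2-C4, and no new bond forms between separate atoms. C5-C4 rises to a double bond in ketene. C3-O2 rises to a double bond in the carbonyl compound. C4 and C5 leave with the exocyclic oxygen, while C3 and O2 stay with the trifluoromethyl group and the pyridyl ring. The pair of ring bonds that break is what to keep an eye on.

From these structures alone, here is what the forecaster made of it. The forecaster reasoned that the groups on C3 would decide which bond goes first. A break at C5-C3 would leave positive charge on C3, and the trifluoromethyl group would punish that. A break at O2-C4 would put negative charge on O2, and that group should stabilize it. The positive character at C4 would spread toward the exocyclic oxygen. The forecaster thought that O2-C4 would be the weaker of the two ring bonds. O2-C4 was therefore expected to change first, and C5-C3 would break afterward on the descent. The forecaster pictured a single saddle point with the second bond simply following, so the path should run in one stage. The step was expected to be strongly uphill because two single bonds would be traded for pi bonds and ketene should be a high-energy product. An uphill fragmentation should have a late transition state, close to the product geometry. The forecaster judged that the barrier should be the cost of cleaving an ester linkage with no assistance.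

Now the path, walked from the reactant end. Energies are given in electronic energy at B3LYP-D3(BJ)/def2-SVP in the gas phase, unless something else is named, and a barrier is counted from the minimum at the reactant end of the path. Bond orders are Wiberg bond orders in the IAO basis.

On the way up, the thing to look at is the pair of ring bonds that break. 52% into the stretch of the path in which the bonds change, the electronic energy at B3LYP-D3(BJ)/def2-SVP in the gas phase stands at 52.2 kcal/mol above the minimum at the reactant end of the path; C5-C3 is 2.05 Å long (bond order 0.51), O2-C4 is 1.84 Å long (0.44).

Next question: how high is the top of the path? The saddle point carries a barrier of 53.5 kcal/mol in electronic energy above the minimum at the reactant end of the path at B3LYP-D3(BJ)/def2-SVP in the gas phase. The calculation also gives a barrier of 57.9 kcal/mol in electronic energy above the minimum at the reactant end of the path at ωB97M-V/def2-TZVP//B3LYP-D3(BJ)/def2-SVP in the gas phase. For the height, the blind forecast of 45.0 kcal/mol for the barrier in electronic energy above the minimum at the reactant end of the path at B3LYP-D3(BJ)/def2-SVP in the gas phase was 8.5 kcal/mol too low.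

Where does the transition state lie? The transition state comes at 59% of the stretch of the path in which the bonds change. The blind forecast that the transition state would be late holds: judged by how far the bond changes have come, the transition state is late.

And what about the sequence of the two ring bonds? Each has its own midpoint to read. O2-C4 is half changed at 47% of the stretch of the path in which the bonds change, and C5-C3 is half changed at 53% of that stretch. The blind forecast that O2-C4 would change before C5-C3 along the path has the numbers leaning for it: they put O2-C4 ahead, though not by enough on every measure for a firm call. Turning to the shape of the path, the forecast that the path would run in one stage holds: along the path the bonds change in one stage.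

One more look at the same pair of ring bonds, this time past the top. 100% into the stretch of the path in which the bonds change, the electronic energy at B3LYP-D3(BJ)/def2-SVP in the gas phase stands at 38.1 kcal/mol above the minimum at the reactant end of the path; C5-C3 is 2.51 Å long (bond order 0.07), O2-C4 is 2.39 Å long (0.04). The point at 100% of that stretch is not the path's end: its energy stands 11.7 kcal/mol above the minimum at the product end of the path. The step as a whole has a reaction energy in electronic energy between the minima at the two ends of the path at B3LYP-D3(BJ)/def2-SVP in the gas phase that comes to 26.4 kcal/mol.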